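Chlorine and hydrogen sit on one carbon of each reacting molecule, and the neighbouring carbon bears a doubly bonded oxygen, in the reaction `O=[C:5]=[CH:7]Cl.O=[C:3]=[CH:9]Cl>>O=[C:5]1[C@H:7](Cl)[C:3](=O)[C@@H:9]1Cl`. The step drawn here, read from left to right, is a [2+2] cycloaddition of two ketenes to a cyclobutane-1,3-dione. In the molecule `O=[C:5]=[CH:7]Cl`, C5 stands between two double bonds, one to its oxygen and one to C7. C7 carries one hydrogen and one chlorine atom. The second molecule, `O=[C:3]=[CH:9]Cl`, has the same constitution: C3 is double-bonded to its oxygen and to C9, and C9 carries one hydrogen and one chlorine atom. The two reactants are one compound, told apart by their labels. Neither contains a ring. Two bonds form between the molecules. C7 of the one joins C3 of the other in the new bond C7-C3, and C9 joins C5 in the new bond C5-C9. Each new bond links a chlorine-bearing carbon of one molecule to an oxygen-bearing carbon of the other. Within the molecules, C7-C5 drops to a single bond, and C9-C3 drops to a single bond. The carbon-oxygen double bonds at C5 and C3 stay as drawn, as do the bonds to chlorine and hydrogen at C7 and C9. No bond breaks. The product `O=[C:5]1[C@H:7](Cl)[C:3](=O)[C@@H:9]1Cl` holds a new four-membered carbon ring in the sequence C5, C7, C3, C9, in which oxygen-bearing and chlorine-bearing carbons alternate. C5 and C3 are now ring carbonyl carbons, and C7 and C9 each bear a hydrogen, a chlorine and two ring carbons, with their configurations drawn. Barriers from the separated molecules, in electronic energy, in the gas phase, on geometries optimised at B3LYP-D3(BJ)/def2-SVP. This step's barrier is 8.1 kcal/mol at B3LYP-D3(BJ)/def2-SVP and 9.6 kcal/mol at B3LYP-D3(BJ)/def2-TZVP: it moves by +1.5 kcal/mol. Of its class 99 steps are computed alike: for them that move has a median of +3.0 kcal/mol, and eight of ten lie between +1.7 kcal/mol and +4.0 kcal/mol: this step lies under the lower end of that span. For a next step of this class computed alike: add the class's median to the barrier at B3LYP-D3(BJ)/def2-SVP and allow for 1.3 kcal/mol: in eight of ten or more of these steps the sum lay that near the barrier at B3LYP-D3(BJ)/def2-TZVP. For this step the sum is 11.1 kcal/mol and the barrier at B3LYP-D3(BJ)/def2-TZVP 9.6 kcal/mol: 1.5 kcal/mol apart, outside the allowance; without the median added the miss is 1.5 kcal/mol; this step is itself among the 99 steps counted.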